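How high is the barrier of the step `COB(OC)/[CH:7]=[CH:5]/C.FC(F)(F)[C:1](=[O:10])[O:8][OH:4]>>COB(OC)[C@@H:7]1[C@@H:5](C)[O:4]1.FC(F)(F)[C:1]([OH:10])=[O:8]`, and how far does that number differ from one level of theory to another?

Start with the bonds, and take the drawing atom by atom. Three bonds have to form, C5-O4, C7-O4 and H4-O10, and two have to break, O4-H4 and O4-O8. In `[O:10]=[C:1]([O:8][OH:4])C(F)(F)F`, O4 is the peroxy oxygen that carries H4, and O8 links it to C1, which also bears O10 and the trifluoromethyl group. In `C/[CH:5]=[CH:7]/B(OC)OC`, C7 carries the boron with its two methoxy groups and C5 carries the methyl group. O4 ends up bonded to both C5 and C7, and C5-C7 drops to a single bond. The new ring in the product holds three atoms: C5, C7 and O4. H4 ends up on O10, where O8-C1 rises to a double bond and C1-O10 drops to a single bond.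

The step drawn here, read from left to right, is an epoxidation of an alkene by a peracid (the Prilezhaev reaction).

The saddle point of this step and the minima on both sides were optimised at B3LYP-D3(BJ)/def2-SVP in gas phase. Every other level is a single point on those geometries. That leaves three questions for us. What does each of the other levels do to the barrier? How high is the barrier at each of them? And what does the energy of the whole step read?

Unless something else is named, an energy here is an electronic energy at B3LYP-D3(BJ)/def2-SVP in the gas phase and a barrier is counted from the separated molecules.

Take the shifts one at a time, beginning with the basis set of the geometry's own level. On that basis set, with B3LYP-D3(BJ)/def2-SVP as the reference, B3LYP/def2-SVP//B3LYP-D3(BJ)/def2-SVP gives a barrier, counted from the separated molecules, that is 5.9 kcal/mol higher, in electronic energy in the gas phase. Next the basis set alone is exchanged, and with B3LYP-D3(BJ)/def2-SVP as the reference, B3LYP-D3(BJ)/def2-TZVP//B3LYP-D3(BJ)/def2-SVP gives a barrier, counted from the separated molecules, that is 3.2 kcal/mol higher, in electronic energy in the gas phase. Three levels with other names remain, and we can go through them in turn. For the one that opens the group, with B3LYP-D3(BJ)/def2-SVP as the reference, M06-2X/6-311+G(d,p)//B3LYP-D3(BJ)/def2-SVP gives a barrier, counted from the separated molecules, that is 14.0 kcal/mol higher, in electronic energy in the gas phase. For the second, with B3LYP-D3(BJ)/def2-SVP as the reference, ωB97M-V/def2-TZVP//B3LYP-D3(BJ)/def2-SVP gives a barrier, counted from the separated molecules, that is 12.8 kcal/mol higher, in electronic energy in the gas phase. For the third, with B3LYP-D3(BJ)/def2-SVP as the reference, ωB97X-D/6-311+G(d,p)//B3LYP-D3(BJ)/def2-SVP gives a barrier, counted from the separated molecules, that is 9.5 kcal/mol higher, in electronic energy in the gas phase.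

Now for the barriers themselves, with the reference level at the head and the others in the same order. Level after level on the same structures (the saddle point and the minima on both sides, from B3LYP-D3(BJ)/def2-SVP), the barrier in electronic energy above the separated molecules in the gas phase reads 2.3 kcal/mol at B3LYP-D3(BJ)/def2-SVP, 8.2 kcal/mol at B3LYP/def2-SVP, 5.5 kcal/mol at B3LYP-D3(BJ)/def2-TZVP, 16.3 kcal/mol at M06-2X/6-311+G(d,p), 15.1 kcal/mol at ωB97M-V/def2-TZVP and 11.8 kcal/mol at ωB97X-D/6-311+G(d,p).

What remains is the energy of the whole step, and the levels keep their order. The calculation gives a reaction energy of -49.7 kcal/mol in electronic energy between the separate, relaxed molecules of the two sides at B3LYP-D3(BJ)/def2-SVP in the gas phase. Beside it stands a reaction energy of -49.4 kcal/mol in electronic energy between the separate, relaxed molecules of the two sides at B3LYP/def2-SVP//B3LYP-D3(BJ)/def2-SVP in the gas phase. Exchanging the basis set brings a reaction energy of -46.4 kcal/mol in electronic energy between the separate, relaxed molecules of the two sides at B3LYP-D3(BJ)/def2-TZVP//B3LYP-D3(BJ)/def2-SVP in the gas phase. The group of three opens with a reaction energy of -56.2 kcal/mol in electronic energy between the separate, relaxed molecules of the two sides at M06-2X/6-311+G(d,p)//B3LYP-D3(BJ)/def2-SVP in the gas phase. Next comes a reaction energy of -50.7 kcal/mol in electronic energy between the separate, relaxed molecules of the two sides at ωB97M-V/def2-TZVP//B3LYP-D3(BJ)/def2-SVP in the gas phase. The list closes with a reaction energy of -53.6 kcal/mol in electronic energy between the separate, relaxed molecules of the two sides at ωB97X-D/6-311+G(d,p)//B3LYP-D3(BJ)/def2-SVP in the gas phase.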